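Read from the structures, `COC(=O)[C:1]1([C:4](=[O:6])[N-:7][N+:2](C)(C)C)CC1>>COC(=O)[C:1]1([N:7]=[C:4]=[O:6])CC1.C[N:2](C)C`, the reacting atoms stand in a compact chain. C1 is a carbon of a three-membered carbocycle and bears no hydrogen: its four neighbours are the two other ring carbons, the carbonyl carbon of a methyl ester group, and the acyl carbon C4. C4 carries the doubly bonded O6 and the formally negative N7, and N7 is bonded to the formally positive N2, which carries three methyl groups. As drawn, from left to right, this step is a Curtius-type rearrangement of an N-acyl aminimide, the carbon group passing from the acyl carbon to nitrogen as the tertiary amine leaves. In the drawing, one bond forms and two break. C1-C4 breaks and C1-N7 forms, placing nitrogen on the ring carbon. N7-N2 breaks, and N2 departs as neutral trimethylamine, `CN(C)C`. C4-N7 rises to a double bond. What is new in the organic product, `COC(=O)[C:1]1([N:7]=[C:4]=[O:6])CC1`, is the isocyanate group on C1: N7 now bears no formal charge, and C4 has only N7 and O6 as neighbours. Barriers from the reactant at its lowest located minimum, in electronic energy, in the gas phase, on geometries optimised at B3LYP-D3(BJ)/def2-SVP. Between M06-2X/def2-TZVP and ωB97M-V/def2-TZVP this step's barrier moves by -0.6 kcal/mol: from 38.8 kcal/mol to 38.2 kcal/mol. The median move among 33 steps of its class computed alike is -0.7 kcal/mol; eight of ten of those steps lie between -0.8 kcal/mol and -0.3 kcal/mol: this step lies inside that span. What carries over to a next step computed alike is the barrier at M06-2X/def2-TZVP plus the class's median, with an allowance of 0.4 kcal/mol, as an estimate of the barrier at ωB97M-V/def2-TZVP: among the steps counted the allowance covered eight of ten or more. With nothing added this step's barriers at M06-2X/def2-TZVP and at ωB97M-V/def2-TZVP lie 0.6 kcal/mol apart; once the median is added the distance is 0.1 kcal/mol (the sum: 38.1 kcal/mol): within the allowance. This step is one of the 33 steps counted.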